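What could the forecaster see? It had the drawn structures, the bonds that change, the level and the medium. It had no number from the calculation, and the same holds for anyone who starts from the drawing alone. The drawing is this: `C[n:7]1[n:2][c:8](C2OCCO2)[o:1][c:3]1=O>>C[N-:7][N+:2]#[C:8]C1OCCO1.O=[C:3]=[O:1]`. As drawn, from left to right, this step is a loss of carbon dioxide from a 1,3,4-oxadiazol-2(3H)-one to a nitrile imine.

What can be read off before any calculation? The reactant holds a five-membered ring. N7 carries the methyl group, C8 carries the dioxolane ring, and C3 carries the carbonyl oxygen. C8-O1 and N7-C3 break, so the ring opens into two fragments. One fragment is carbon dioxide, built from C3 and O1, and the other is the open chain of N7, N2 and C8.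

What is left to be known is the cost and the shape of the passage between the two sides. The forecaster reasoned that the stabilised carbonyl would make the ring costly to break up. It expected carbon dioxide to help, but it judged the nitrile imine a high-energy dipole. The forecaster concluded that the step should be clearly endothermic. From that cost the forecaster inferred a figure for the barrier. It reasoned that the transition state should be late, with both breaking bonds stretched. The forecaster thought C8-O1 the weaker bond, with O1 its more electronegative partner. It expected N7-C3 to stretch less because that bond belongs to a delocalised amide system. From this the forecaster inferred a length for each bond.

Now the test, and first the footing: what follows is electronic energy at ωB97M-V/def2-TZVP on geometries from B3LYP-D3(BJ)/def2-SVP in the gas phase wherever nothing else is named, with each barrier counted from the minimum at the reactant end of the path. How high is the pass? The calculation arrives at a barrier of 60.6 kcal/mol in electronic energy above the minimum at the reactant end of the path at ωB97M-V/def2-TZVP//B3LYP-D3(BJ)/def2-SVP in the gas phase. The blind forecast of 38.0 kcal/mol for the barrier in electronic energy above the minimum at the reactant end of the path at ωB97M-V/def2-TZVP//B3LYP-D3(BJ)/def2-SVP in the gas phase lies 22.6 kcal/mol under the calculated value.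

And the two ends of the path? The computed profile has a reaction energy in electronic energy between the minima at the two ends of the path at ωB97M-V/def2-TZVP//B3LYP-D3(BJ)/def2-SVP in the gas phase that comes to 47.4 kcal/mol.

Is the point at the top a genuine saddle? The optimised structure has a single imaginary frequency of 235i cm-1. Which motion does that mode carry? Of the stretching of the two breaking bonds in the imaginary mode, C8-O1 makes up 80%.

What do the breaking bonds look like at that point? The ring starts with C8-O1 measuring 1.36 Å at the reactant end of the path, and the saddle point has C8-O1 measuring 2.48 Å at the transition state. The forecast of 2.05 Å for C8-O1 is 0.43 Å shorter than the calculated value.

The other side of the ring starts with N7-C3 measuring 1.37 Å at the reactant end of the path, and the saddle point has N7-C3 measuring 1.65 Å at the transition state. The forecast of 1.85 Å for N7-C3 is 0.20 Å longer than the calculated value.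

Lengths are one measure; what about the bonding itself? For that question, by bond order is meant the Wiberg bond order in the IAO basis, by charge the IAO charge, at B3LYP-D3(BJ)/def2-SVP. The saddle point shows C8-O1 with a bond order of 0.12 at the transition state and N7-C3 with a bond order of 0.63. The bonds that stay stand at C8-N2 with a bond order of 2.25, C3-O1 with a bond order of 1.56 and N2-N7 with a bond order of 1.29.

Where does the charge sit? The ring oxygen has -0.31 e on O1 at the reactant end of the path, and the saddle point gives it -0.54 e on O1 at the transition state. The ring carbon bearing the dioxolane has 0.28 e on C8 at the reactant end of the path, and the saddle point gives it 0.15 e on C8 at the transition state.

How does the passage unfold? The path runs in one stage. Along the path C8-O1 changes before N7-C3.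

How far along is the saddle point, then? C8-O1 has covered 89% of the way to its product bond order at the transition state, while N7-C3 has covered 46% of the way to its product bond order. The two breaking bonds have made 68% of their change in bond order on average. On its place along the path: the blind forecast that the transition state would be late holds: the saddle point is late.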